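`Cl/[CH:6]=[CH:5]/[CH:9]=[CH2:1].CC(=O)/[CH:7]=[CH:4]/C(F)(F)F`

Two bonds have to be made: C1-C7 forms and C6-C4 forms. The partners are the diene `C=C/C=C/Cl`, with labels `Cl/[CH:6]=[CH:5]/[CH:9]=[CH2:1]`, and the alkene `CC(=O)/C=C/C(F)(F)F`, with labels `CC(=O)/[CH:7]=[CH:4]/C(F)(F)F`. C1 and C6 are the two ends of the diene carbon chain, and C6 bears the chlorine. C7 bears the acetyl group and C4 the trifluoromethyl group. Among the old bonds, C1-C9 drops to a single bond, C5-C6 drops to a single bond and C7-C4 drops to a single bond, while C9-C5 rises to a double bond. The product `CC(=O)[C@H]1CC=C[C@H](Cl)[C@@H]1C(F)(F)F` is a cyclohexene. At the saddle point the reacting atoms form a ring of six atoms, the diene is s-cis, and the approach is exo.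

What has to be known before any height is quoted? A barrier is a barrier at some level, counted from some zero, and the sceptic wants both fixed at the outset. The convention is this: unless something else is named, an energy here is an electronic energy at B3LYP-D3(BJ)/def2-SVP in the gas phase, and a barrier is counted from the separated molecules. The saddle point and the minima on both sides were optimised at B3LYP-D3(BJ)/def2-SVP, and every other level is a single point on those structures.

How high is the saddle point at the geometry's own level, and where does the product lie? The optimisation yields a barrier in electronic energy above the separated molecules at B3LYP-D3(BJ)/def2-SVP in the gas phase that comes to 8.6 kcal/mol. For the whole step it comes with a -47.6 kcal/mol reaction energy in electronic energy between the separate, relaxed molecules of the two sides at B3LYP-D3(BJ)/def2-SVP in the gas phase.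

What does a level of the same family say? The single points give a barrier in electronic energy above the separated molecules at B3LYP/6-31G(d)//B3LYP-D3(BJ)/def2-SVP in the gas phase that comes to 21.0 kcal/mol. Set against the starting value, in electronic energy in the gas phase, the change from B3LYP-D3(BJ)/def2-SVP to B3LYP/6-31G(d)//B3LYP-D3(BJ)/def2-SVP raises the barrier, counted from the separated molecules, by 12.4 kcal/mol. The product side has a -35.8 kcal/mol reaction energy in electronic energy between the separate, relaxed molecules of the two sides at B3LYP/6-31G(d)//B3LYP-D3(BJ)/def2-SVP in the gas phase.

Next in line is another family. Here the calculation finds a barrier in electronic energy above the separated molecules at M06-2X/6-311+G(d,p)//B3LYP-D3(BJ)/def2-SVP in the gas phase that comes to 12.2 kcal/mol, and in electronic energy in the gas phase, the change from B3LYP-D3(BJ)/def2-SVP to M06-2X/6-311+G(d,p)//B3LYP-D3(BJ)/def2-SVP raises the barrier, counted from the separated molecules, by 3.6 kcal/mol. Its companion is a -49.1 kcal/mol reaction energy in electronic energy between the separate, relaxed molecules of the two sides at M06-2X/6-311+G(d,p)//B3LYP-D3(BJ)/def2-SVP in the gas phase.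

Two levels of a third family remain. What do they make of the same structures? One of them has a barrier in electronic energy above the separated molecules at ωB97X-D/def2-SVP//B3LYP-D3(BJ)/def2-SVP in the gas phase that comes to 13.3 kcal/mol, beside a -54.2 kcal/mol reaction energy in electronic energy between the separate, relaxed molecules of the two sides at ωB97X-D/def2-SVP//B3LYP-D3(BJ)/def2-SVP in the gas phase. As for the difference, in electronic energy in the gas phase, the change from B3LYP-D3(BJ)/def2-SVP to ωB97X-D/def2-SVP//B3LYP-D3(BJ)/def2-SVP raises the barrier, counted from the separated molecules, by 4.7 kcal/mol. The other returns a barrier in electronic energy above the separated molecules at ωB97M-V/def2-TZVP//B3LYP-D3(BJ)/def2-SVP in the gas phase that comes to 15.9 kcal/mol, beside a -47.4 kcal/mol reaction energy in electronic energy between the separate, relaxed molecules of the two sides at ωB97M-V/def2-TZVP//B3LYP-D3(BJ)/def2-SVP in the gas phase. For this closing entry, in electronic energy in the gas phase, the change from B3LYP-D3(BJ)/def2-SVP to ωB97M-V/def2-TZVP//B3LYP-D3(BJ)/def2-SVP raises the barrier, counted from the separated molecules, by 7.3 kcal/mol.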